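Exam question: which bonds are gone and which are new on the product side of this step, and what stands at the reacting atoms? The step is `COC(=O)[C@@:8]12[C@H]([N+](=O)[O-])C[C@@H:4]([CH:6]=[CH:5]1)[O:9][C:3]2=O>>COC(=O)[C:8]1=[CH:5][CH:6]=[CH:4]C[C@H]1[N+](=O)[O-].O=[C:3]=[O:9]`. A methyl ester group sits on C8, and a nitro group sits on the ring carbon next to C8. C3 is a carbonyl carbon, bonded to C8 and to the ring oxygen O9, and C4 carries one hydrogen and is bonded to O9.

The step drawn here, read from left to right, is a retro-Diels-Alder loss of carbon dioxide from the bicyclic adduct of a 2-pyrone and an alkene.

The reactant `COC(=O)[C@:8]12[CH:5]=[CH:6][C@H:4](C[C@H]1[N+](=O)[O-])[O:9][C:3]2=O` is one molecule with C8 and C4 as its bridgeheads. Three bridges of two atoms each join them: C5 and C6, C3 and O9, and the carbon with the nitro group and a methylene carbon. The product side holds two molecules, the nitro-substituted cyclohexadiene ester `COC(=O)C1=CC=CC[C@H]1[N+](=O)[O-]` and carbon dioxide `O=C=O`.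

Two bonds break: C8-C3 and C4-O9. Their loss opens both bonds of the bridge that holds C3 and O9 to the bridgeheads, and C3 and O9 leave as part of carbon dioxide. No bond appears between atoms that were unconnected on the reactant side. What is new are double bonds between atoms that were already neighbours. C8-C5 rises to a double bond, and C6-C4 rises to a double bond. O9-C3 also rises to a double bond, and C3 becomes the central carbon of carbon dioxide. C5-C6 drops to a single bond. The chain C8, C5, C6, C4 is the conjugated diene of the product, with the ester-bearing C8 at one end and C4 at the other. C8 and C4 are stereocentres in the reactant, and neither is a stereocentre in the product.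

Each reaction energy is the difference between the separate, relaxed molecules of the two sides: what the product side has, less what the reactant side has; everything here is at B3LYP-D3(BJ)/def2-SVP in the gas phase, the geometries and harmonic frequencies too; in this class one molecule becomes two. The electronic reaction energy of this step, -13.9 kcal/mol, becomes -17.1 kcal/mol with zero-point energy: the correction amounts to -3.2 kcal/mol. Every vibration keeps some energy even at absolute zero, its zero-point energy; two molecules made from one have fewer vibrations together than the one had. Over all 8,144 computed steps in which one molecule becomes two, whatever their class, none larger than 24 non-hydrogen atoms, around a median of -3.8 kcal/mol, four in five of the corrections lie from -5.0 kcal/mol to -2.4 kcal/mol; for any such step of a class not counted here: take 3.8 kcal/mol off its electronic reaction energy; margin 1.4 kcal/mol. In this one class 384 steps are counted: median correction -3.6 kcal/mol, four fifths of them between -3.8 kcal/mol and -3.1 kcal/mol; this step lies inside that range. Knowing the class sharpens the estimate: take 3.6 kcal/mol off the electronic reaction energy of a further step to reach the one with zero-point energy, margin 0.5 kcal/mol, as far as that range reaches from the median; such a margin covers the correction alone and says nothing of how accurate either reaction energy is. This step by the coarser rule: -17.7 kcal/mol, against -17.1 kcal/mol from the calculation, a gap of 0.6 kcal/mol, inside that rule's margin of 1.4 kcal/mol. The class's rule, worked likewise: -13.9 kcal/mol less 3.6 kcal/mol gives -17.5 kcal/mol, 0.4 kcal/mol from the computed -17.1 kcal/mol, inside the class's margin of 0.5 kcal/mol; of the two the class's rule lands nearer.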